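Take the reaction in front of you: `CC(=O)c1ccc([C:2]#[CH:6])cc1.C[S:4][OH:8]>>CC(=O)c1ccc([C:2](=[CH2:6])[S@@:4](C)=[O:8])cc1`. Which bonds have to be made and which broken? You have to make C6-H8 and C2-S4, and you have to break O8-H8. As drawn, from left to right, this step is a syn addition of a sulfenic acid to an alkyne over five centres, giving the vinyl sulfoxide. What does each partner bring? The alkyne `[CH:6]#[C:2]c1ccc(C(C)=O)cc1` is a benzene ring with two groups opposite each other, an acetyl group and an ethynyl group. In the ethynyl group, C2 is the carbon on the ring, and it is triply bonded to C6, the terminal carbon, which carries one hydrogen. Now the sulfenic acid `C[S:4][OH:8]`: S4 bears a methyl group and O8, and O8 bears H8. What is new in the product `[CH2:6]=[C:2](c1ccc(C(C)=O)cc1)[S@@:4](C)=[O:8]`? C6-C2 is drawn double there. C2 bears the ring and S4, and C6 is a methylene end, with the former H8 beside its own hydrogen. S4 now bears the methyl group, C2 and O8, drawn as a sulfoxide with a double bond to oxygen and a defined configuration at sulfur. Barriers from the separated molecules, in electronic energy, in the gas phase, on geometries optimised at B3LYP-D3(BJ)/def2-SVP. Between B3LYP-D3(BJ)/def2-SVP and ωB97M-V/def2-TZVP this step's barrier moves by +6.2 kcal/mol: from 6.2 kcal/mol to 12.4 kcal/mol. Computed alike, 338 steps of its class show a median move of +6.1 kcal/mol; the middle eight tenths reach from +5.4 kcal/mol to +6.8 kcal/mol: this step lies inside that span. The rule to carry over to a next step of this class computed alike: barrier at B3LYP-D3(BJ)/def2-SVP plus the class's median gives the barrier at ωB97M-V/def2-TZVP, within 0.7 kcal/mol for eight of ten or more of the steps counted. This step's own barriers, 6.2 kcal/mol at B3LYP-D3(BJ)/def2-SVP and 12.4 kcal/mol at ωB97M-V/def2-TZVP, differ by 6.2 kcal/mol; after the median is added the sum, 12.3 kcal/mol, stands 0.1 kcal/mol away, within the allowance. This step belongs to the 338 steps counted.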